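For the step `C[S@@:8]([S:5][CH3:1])=[O:4]>>[CH2:1]=[S:5].C[S:8][OH:4]`, which bonds change, how far apart do its barriers lie in two kinds of calculation, and what allowance does a next step of its class need?

The bond H1-O4 has to be made, and H1-C1 and S5-S8 have to be broken. As drawn, from left to right, this step is a syn elimination of a thiosulfinate over five centres, giving a thiocarbonyl compound and a sulfenic acid. The reactant `[CH3:1][S:5][S@:8](C)=[O:4]` has a stereocentre at S8, which carries a methyl group, the doubly bonded O4 and S5. S5 carries S8 and C1, the carbon of a second methyl group, and H1 is one of the three hydrogens on C1. At the saddle point C1, S5, S8, O4 and H1 form a ring of five atoms. C1-S5 rises to a double bond in the thiocarbonyl compound `[CH2:1]=[S:5]`, whose methylene end C1 now bears two hydrogens. S8-O4 drops to a single bond in the sulfenic acid `C[S:8][OH:4]`, where O4 now bears the former H1.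

Geometries from B3LYP-D3(BJ)/def2-SVP; on them electronic energies in the gas phase, barriers from the reactant at its lowest located minimum. Between B3LYP-D3(BJ)/def2-SVP and ωB97M-V/def2-TZVP this step's barrier moves by +11.2 kcal/mol: from 17.1 kcal/mol to 28.3 kcal/mol. The median move among 96 steps of its class computed alike is +10.6 kcal/mol; eight of ten are found in the span from +9.5 kcal/mol to +11.8 kcal/mol: this step lies inside that span. The barrier at ωB97M-V/def2-TZVP of a next step computed alike is estimated by its barrier at B3LYP-D3(BJ)/def2-SVP with the class's median added, give or take 1.2 kcal/mol: no fewer than eight of ten counted steps lay within the allowance. By themselves this step's two barriers differ by 11.2 kcal/mol; the sum comes to 27.7 kcal/mol with the median, 0.6 kcal/mol away: within the allowance. This step is one of the 96 steps counted.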